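How far along its path does the saddle point of this step lie, and where does that place the step among others of its class?

In `COC(OC)[C:1]#[N+:7][N-:3][C:8](C)=[O:2]>>COC(OC)[c:1]1[n:7][n:3][c:8](C)[o:2]1` the bond to be made is C1-O2, and the bonds that change order are C1-N7, N3-C8 and C8-O2. As drawn, from left to right, this step is a ring closure of an N-acyl nitrile imine to a 1,3,4-oxadiazole. No bond breaks outright as drawn.

The reactant holds an open chain that runs from C1 through N7 and N3 to C8 and ends at O2. C1 is triply bonded to N7. N7 carries the formal positive charge and N3 the formal negative charge, and the bond between these two nitrogens is drawn single on both sides of the reaction. N3 is bonded to C8, the carbonyl carbon of an acetyl group, and C8 is doubly bonded to O2, the carbonyl oxygen. The two ends of the chain, C1 and O2, are unconnected in the reactant.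

Joining C1 to O2 closes a five-membered ring made up of C1, N7, N3, C8 and O2. In this ring the two nitrogens are neighbours, and O2 stands between C1 and C8. The product carries no formal charges. Written with localised bonds, the ring has these changes: C8-O2 drops to a single bond, N3-C8 rises to a double bond, and C1-N7, a triple bond in the reactant, stands as a double bond.

Now the groups at the reacting atoms. C1 bears a dimethoxymethyl group, a carbon with two methoxy groups and one hydrogen, so the two methoxy oxygens sit on the carbon next to C1. C8 bears a methyl group. N7 and N3 bear nothing outside the chain, and no hydrogen stands on C1, N7, N3, C8 or O2 in either structure. The dimethoxymethyl and methyl groups reappear in the product at C1 and C8, the two ring carbons on either side of O2.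

How far a bond has come means the share that it has made of its change in Wiberg bond order between the path's two ends; energies are electronic, at B3LYP-D3(BJ)/def2-SVP, in the gas phase, counted from the minimum at the reactant end of the path. 7.1 kcal/mol up to the saddle point, -34.0 kcal/mol from end to end of the path. The saddle point in numbers: C1-O2 2.33 Å (bond order 0.21). At the saddle point the forming bond has come 15% of its way; its class, 97 steps computed alike, has a median of 16%, with eight of ten from 15% to 17%: this step lies at the lower edge of that span, within a point of its end. Halved at the median of their reaction energies, -31.8 kcal/mol, these steps show a median of 16% at the saddle points of the more downhill half and of 16% in the other half: within a point of each other: in this class the two halves do not part; this step is of the more downhill half. Its class beside two others computed alike, in the order of their median reaction energies; each gives that median and the median of how far the bonds have come at the saddle points: 66 steps of the kind a 1,5-electrocyclisation of a C-vinyl nitrile ylide: -42.9 kcal/mol, 25%; this step's own class, 97 steps: -31.8 kcal/mol, 16%; 93 steps of the kind an uncatalysed transfer of two hydrogens from an alcohol to a carbonyl group: +5.8 kcal/mol, 51%. Within one point of the median of this step's class: there lie eight of ten or more of its steps, and so much a next step of the class has to allow for. B3LYP-D3(BJ)/def2-SVP puts this step's reaction energy too high: on the same geometries ωB97M-V/def2-TZVP gives -42.3 kcal/mol. At ωB97M-V/def2-TZVP the median reaction energy for this step's class would be about -41 kcal/mol in place of -31.8 kcal/mol. At ωB97M-V/def2-TZVP the median reaction energy for the 1,5-electrocyclisation of a C-vinyl nitrile ylide would be about -51 kcal/mol in place of -42.9 kcal/mol.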